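Which bonds have to be made and which broken in `N#CC[N:8]=[N+:9]=[N-:1].COC(=O)[C:6]#[C:4]C(F)(F)F>>COC(=O)[c:6]1[n:8](CC#N)[n:9][n:1][c:4]1C(F)(F)F`? N8-C6 and N1-C4 are the two bonds that form, each joining a nitrogen of the azide to a carbon of the alkyne. None is drawn as breaking: every atom keeps the neighbours it came with, and N8, N1, C6 and C4 take on new ones. Three bonds stay in place and are drawn differently on the two sides. N8-N9 and N9-N1 are drawn double on the left and C6-C4 triple, and all three stand as aromatic bonds of the ring on the right.

As drawn, from left to right, this step is a 1,3-dipolar cycloaddition of an azide to an alkyne.

What does the azide bring to the reacting atoms? In `N#CC[N:8]=[N+:9]=[N-:1]` the chain of three nitrogens runs N8, N9, N1. N9 in the middle carries the formal positive charge and N1 at the end the formal negative one. N8, at the other end, is bonded to a methylene group, and that methylene carbon carries a cyano group. The cyano group therefore sits one carbon away from N8, and N1 bears no substituent.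

What does the alkyne bring? In `COC(=O)[C:6]#[C:4]C(F)(F)F` neither carbon of the triple bond carries a hydrogen. C6 bears a methyl ester group, bonded through its carbonyl carbon. C4 bears a trifluoromethyl group. The two ends of the triple bond thus differ, as do the two ends of the azide.

Which end meets which? As drawn, N8, the nitrogen with the methylene group, goes to C6, the carbon with the ester group. N1, the bare end of the chain, goes to C4, the carbon with the trifluoromethyl group.

What comes out? The product `COC(=O)[c:6]1[c:4](C(F)(F)F)[n:1][n:9][n:8]1CC#N` is a triazole, a five-membered ring of three adjacent nitrogens and two adjacent carbons. All three substituents stay on the atoms that brought them. The ester group on C6 and the methylene group on N8 now stand on neighbouring ring atoms, and so do the ester group and the trifluoromethyl group, on C6 and C4.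

Where, on the path from the two molecules to this ring, does the saddle point of the step lie?

A bond's progress is the share made of its change in Wiberg bond order from end to end of the path; the energies, electronic, in the gas phase, at B3LYP-D3(BJ)/def2-SVP, count from the complex of the two partners. 17.3 kcal/mol up to the saddle point, -73.4 kcal/mol from end to end of the path. At the saddle point N8-C6 measures 2.19 Å (bond order 0.27) and N1-C4 measures 2.13 Å (bond order 0.31). There the two forming bonds have come 22% of their way on the mean; in its class, 145 steps computed alike, the median is 22% and eight of ten lie between 21% and 24%: this step lies at that median. Cut in two at their median reaction energy, -66.6 kcal/mol, these steps stand so: the more downhill half has its saddle points at a median of 21%, the other half at 22%: within a point of each other: in this class the two halves do not part; this step is of the more downhill half. Beside two other classes computed alike, from the most downhill on, each with its median reaction energy and the median of how far the bonds have come at its saddle points: this step's class, 145 steps: -66.6 kcal/mol, 22%; a transfer of two hydrogens from formic acid to an imine, drawn as one step, 37 steps: -17.3 kcal/mol, 50%; a Chugaev elimination, 42 steps: +2.6 kcal/mol, 45%. Eight of ten or more of the steps of this step's class keep within 2 points of its median; allow for as much on a next step of the class.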